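`CC[C:9]#[N+:6][O-:7].CS[CH:5]=[CH2:2]`

Same partner on both sides, the vinyl sulfide `[CH2:2]=[CH:5]SC`, with C5 carrying the sulfur and C2 as the bare methylene end. The thing that varies is the group on C9 of the nitrile oxide: ethyl in `CC[C:9]#[N+:6][O-:7]`, cyano in `N#C[C:9]#[N+:6][O-:7]`. C9 is a reacting atom itself: the change sits directly on a carbon that takes on a new bond, C9-C2. At the other end O7-C5 forms, and C2-C5 drops to a single bond. C9-N6 goes from triple as drawn to double in the ring. The products, `CC[C:9]1=[N:6][O:7][C@@H:5](SC)[CH2:2]1` and `CS[C@@H:5]1[CH2:2][C:9](C#N)=[N:6][O:7]1`, each hold a five-membered ring of C9, N6, O7, C5 and C2.

The forecaster reasoned that the sulfur lone pair would push density onto C2. It reasoned that the nitrile oxide would then react best with a low-lying accepting orbital on C9. The cyano group should pull that orbital down and concentrate it on C9. The ethyl group should push it up and give C2 a poorer match. The forecaster expected the cyano member to have the lower barrier, and it also guessed how wide the gap would be.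

Barriers are counted from the separated molecules; unless something else is named they are given in electronic energy, in the gas phase, at ωB97M-V/def2-TZVP//B3LYP-D3(BJ)/def2-SVP. The blind forecast that the cyano member would have the lower barrier holds: the barrier in electronic energy above the separated molecules at ωB97M-V/def2-TZVP//B3LYP-D3(BJ)/def2-SVP in the gas phase for the cyano member, 9.3 kcal/mol, is lower than that for the ethyl member, 11.3 kcal/mol. On the size of the gap, the blind forecast of 4.0 kcal/mol for the gap by which the cyano member would lie below the other, both barriers taken in electronic energy above the separated molecules at ωB97M-V/def2-TZVP//B3LYP-D3(BJ)/def2-SVP in the gas phase, came out 2.0 kcal/mol too large, which counts as a hit. The figure to carry into the geometries: the barrier in electronic energy above the separated molecules at ωB97M-V/def2-TZVP//B3LYP-D3(BJ)/def2-SVP in the gas phase of the cyano member lies 2.0 kcal/mol below that of the ethyl member.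

Now the saddle points, where the reacting atoms form a ring of five atoms. The bond on the carbon with the changed group comes up here: C9-C2 at the transition state of the ethyl member, 2.16 Å, is shorter than that bond at the transition state of the cyano member, 2.21 Å. Across the ring, at the other forming bond, O7-C5 at the transition state of the ethyl member, 2.53 Å, is shorter than that bond at the transition state of the cyano member, 2.64 Å.

A note on terms for the progress of the bonds: by bond order is meant the Wiberg bond order in the IAO basis, at B3LYP-D3(BJ)/def2-SVP. The two members are about the same in the mean share of their change in bond order that the two forming bonds have made and the synchronicity, all at the transition state. The transition state is early in both members.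

Where does each step end? The reaction energy in electronic energy between the separate, relaxed molecules of the two sides at ωB97M-V/def2-TZVP//B3LYP-D3(BJ)/def2-SVP in the gas phase for the ethyl member, -50.8 kcal/mol, is higher than that for the cyano member, -53.9 kcal/mol. A second look at the two barriers: the barrier in electronic energy above the separated molecules at B3LYP-D3(BJ)/def2-SVP in the gas phase for the ethyl member, 5.9 kcal/mol, and that for the cyano member, 5.0 kcal/mol, are about the same.

And the O7-C5 distance at the transition state, does it go along with the barrier here?

In this pair the lower barrier in electronic energy above the separated molecules at ωB97M-V/def2-TZVP//B3LYP-D3(BJ)/def2-SVP in the gas phase goes with the longer O7-C5 distance at the transition state.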